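Two sulfur rings are drawn, `[CH:3]1=[CH:6][CH2:8][S:1][C:4](Cc2ccccc2)=[CH:9]1` and `COC(=O)[C:4]1=[CH:9][CH:3]=[CH:6][CH2:8][S:1]1`, and each has six ring atoms. Each carries its one varied group on C4, the ring carbon bonded to S1, and S1 is one end of the bond that breaks. The benzyl group reaches C4 through a saturated carbon, while the methoxycarbonyl group, an ester group, is joined to C4 by its carbonyl carbon.

What happens to these rings? The benzyl member is drawn as `c1ccc(C[C:4]2=[CH:9][CH:3]=[CH:6][CH2:8][S:1]2)cc1>>c1ccc(C[C:4](=[S:1])/[CH:9]=[CH:3]\[CH:6]=[CH2:8])cc1`, and the methoxycarbonyl member as `COC(=O)[C:4]1=[CH:9][CH:3]=[CH:6][CH2:8][S:1]1>>COC(=O)[C:4](/[CH:9]=[CH:3]\[CH:6]=[CH2:8])=[S:1]`. S1-C8 breaks and the ring opens to a chain. S1-C4, C3-C9 and C6-C8 rise to double bonds, C4-C9 and C3-C6 drop to single bonds, C8 becomes a methylene end, and C4 becomes a thiocarbonyl carbon.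

What should the change of group do to the barrier? The forecaster reasoned that the benzyl group would act as a weak alkyl substituent, because its saturated carbon could not conjugate with C4. The forecaster expected the ester group to be conjugated with the C9-C4 double bond and, mistakenly, across it with the sulfur lone pair; in fact the ester and the sulfur both sit on C4 and are only cross-conjugated. On that mistaken premise, the forecaster assumed a push-pull arrangement that should stabilize the closed ring. It reasoned that this stabilization would be largely lost at the transition state. The ester should therefore lower the reactant more than the transition state and should raise the barrier. The forecaster expected the benzyl member to have the lower barrier and guessed a size for the gap.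

The setting, unless another is named: electronic energy, ωB97M-V/def2-TZVP//B3LYP-D3(BJ)/def2-SVP, the gas phase; a barrier is measured from the reactant at its lowest located minimum. On the order of the two members, the blind forecast that the benzyl member would have the lower barrier holds: the barrier in electronic energy above the reactant at its lowest located minimum at ωB97M-V/def2-TZVP//B3LYP-D3(BJ)/def2-SVP in the gas phase for the methoxycarbonyl member, 35.8 kcal/mol, is higher than that for the benzyl member, 33.3 kcal/mol. The blind forecast of 2.0 kcal/mol for the gap by which the benzyl member would lie below the other, both barriers taken in electronic energy above the reactant at its lowest located minimum at ωB97M-V/def2-TZVP//B3LYP-D3(BJ)/def2-SVP in the gas phase, came out 0.5 kcal/mol too small, which counts as a hit. In the calculation, the barrier in electronic energy above the reactant at its lowest located minimum at ωB97M-V/def2-TZVP//B3LYP-D3(BJ)/def2-SVP in the gas phase of the benzyl member lies 2.5 kcal/mol below that of the methoxycarbonyl member.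

What do the two transition states look like? The bond orders are of Wiberg's kind, in the IAO basis, at B3LYP-D3(BJ)/def2-SVP. The bond to ask about is S1-C8, the one that breaks beside the substituted carbon. At the saddle point, the share of its change in bond order that S1-C8 has made at the transition state of the methoxycarbonyl member, 77%, and that at the transition state of the benzyl member, 73%, are about the same. The transition state is late in both members.

Where does each step end? The reaction energy in electronic energy between the reactant and the product, each at its lowest located minimum at ωB97M-V/def2-TZVP//B3LYP-D3(BJ)/def2-SVP in the gas phase for the methoxycarbonyl member, 25.3 kcal/mol, is higher than that for the benzyl member, 20.0 kcal/mol.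

And at the geometry's own level? The barrier in electronic energy above the reactant at its lowest located minimum at B3LYP-D3(BJ)/def2-SVP in the gas phase for the methoxycarbonyl member, 28.5 kcal/mol, is higher than that for the benzyl member, 25.5 kcal/mol.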